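The bonds to be made and changed are read off the labelled atoms of `C[C:3](C)=[C:2]=O.CO[C:5]#[C:9]C>>CO[C:5]1=[C:9](C)[C:3](C)(C)[C:2]1=O`. As drawn, from left to right, this step is a [2+2] cycloaddition of a ketene with an alkyne to a cyclobutenone. The ketene, `C[C:3](C)=[C:2]=O`, is a chain of C3, C2 and oxygen joined by two cumulated double bonds, and C3 carries two methyl groups. The alkyne, `C[C:9]#[C:5]OC`, has C5 and C9 joined by a triple bond; C5 bears a methoxy group through its oxygen, and C9 bears a methyl group. C3-C9 forms between the dimethyl-bearing end of the ketene and the methyl-bearing carbon of the alkyne. C2-C5 forms between the central carbon of the ketene and the methoxy-bearing carbon of the alkyne. C3-C2 drops to a single bond, and C5-C9 drops to a double bond. The product, `CO[C:5]1=[C:9](C)[C:3](C)(C)[C:2]1=O`, has a four-membered ring of carbon atoms that runs C2, C3, C9, C5. In that ring, C2 is a carbonyl carbon flanked by C3 and C5. The geometries are those optimised in the gas phase, and a solvent model enters by single-point energies on them; one level serves throughout, B3LYP-D3(BJ)/def2-SVP, and the energies are electronic; the zero of every barrier is the separated molecules. For this step a barrier of 14.6 kcal/mol in the gas phase stands beside one of 14.2 kcal/mol in a conductor-like polarizable continuum model of toluene; the shift with the change of medium is -0.4 kcal/mol. With 102 steps of this class counted, the median shift of the barrier is -0.9 kcal/mol; eight of ten lie between -1.5 kcal/mol and -0.2 kcal/mol; this step belongs to those counted and lies within that span. With a further step of the class in view, its barrier in the gas phase less 0.9 kcal/mol stands for the one in the conductor-like model of toluene; the margin that goes with the estimate is 0.7 kcal/mol, the span's greatest distance from the median; that margin is on the change of medium alone; more than half of the median shift is margin here (0.7 kcal/mol of 0.9 kcal/mol): the direction carries to a further step, the size much less so. Taking this step as the case, 14.6 kcal/mol less 0.9 kcal/mol is 13.7 kcal/mol; the barrier computed in the conductor-like model of toluene is 14.2 kcal/mol; the gap, 0.5 kcal/mol, lies inside the margin; the barrier in the gas phase, left as it is, lies 0.4 kcal/mol from the value computed in the conductor-like model of toluene: nearer than the rule's estimate.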